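The pair, as drawn: `[CH3:5][OH:7].COc1ccccc1C[CH:2]=[O:9]>>[CH2:5]=[O:7].COc1ccccc1C[CH2:2][OH:9]` and `[CH3:5][OH:7].FC[CH:2]=[O:9]>>[CH2:5]=[O:7].FC[CH2:2][OH:9]`.

The pair shown is made of two reactions of a single class: from left to right as drawn, an uncatalysed transfer of two hydrogens from an alcohol to a carbonyl group each time.

Common to both members: the left-hand side holds methanol, with C5, O7, H5 and H7 as its reacting atoms, and the right-hand side holds formaldehyde, built on C5 and O7. The other molecule on the left is an aldehyde, with C2 as its carbonyl carbon and O9 as its carbonyl oxygen. On the right stands the alcohol made from that aldehyde, with the former H5 on C2 and the former H7 on O9.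

The bond changes read the same for the 2-methoxyphenyl member and the fluoro member. H5-C2 and H7-O9 are new bonds on the right-hand side. H5-C5 and O7-H7 are gone. C5-O7 rises to a double bond, and C2-O9 drops to a single bond.

The one changed group stands on the methylene carbon bonded to C2. In the 2-methoxyphenyl member, that carbon carries a benzene ring with a methoxy group on the neighbouring ring position. In the fluoro member, it carries a fluorine atom. On both sides of each reaction, one atom lies between the group and C2, and two lie between the group and O9.

For both members the reaction energy is taken between the separate, relaxed molecules of the two sides, right-hand side less left-hand side; which member has the lower, that is the more negative, reaction energy is said only for differences above 1.0 kcal/mol; the four reaction energies are electronic energies, computed for the gas phase; at neither level is a structure relaxed again: reactants and products stand as optimised at B3LYP-D3(BJ)/def2-SVP. For the reaction energy at B3LYP-D3(BJ)/def2-SVP the calculation returns 3.4 kcal/mol for the 2-methoxyphenyl member and 0.1 kcal/mol for the fluoro member; the fluoro member's reaction energy is the lower of the two, by 3.3 kcal/mol. Taken at B3LYP-D3(BJ)/def2-TZVP, the reaction energy is 4.4 kcal/mol in the 2-methoxyphenyl member's case and 1.1 kcal/mol in the fluoro member's: a difference of 3.3 kcal/mol, and the fluoro member lies lower. On paper, the fluoro member's reaction forwards and the 2-methoxyphenyl member's backwards add up to an exchange, whose energy is the fluoro member's reaction energy less the 2-methoxyphenyl member's. As the level changes, the 2-methoxyphenyl member's reaction energy shifts by +1.0 kcal/mol, the fluoro member's by +1.0 kcal/mol: the difference stays at -3.3 kcal/mol, the same to the tenth. From 225 reactions of this class 249 pairs were formed and counted: by size, reaction energies shift by 1.0 kcal/mol in the median and differences change by 0.4 kcal/mol; eight in ten differences change by no more than 0.8 kcal/mol; 157 pairs can be ranked at B3LYP-D3(BJ)/def2-SVP, and at B3LYP-D3(BJ)/def2-TZVP the ranking is unchanged in 146, reversed in none and lost, as too close, in 11; that count includes this pair. In the case of one more pair from this class, no correction is applied: the difference at B3LYP-D3(BJ)/def2-SVP is taken over at B3LYP-D3(BJ)/def2-TZVP, and eight times out of ten that misses by 0.8 kcal/mol or less; of the 157 ranked pairs the ranking survives in 146; for a single reaction energy the median shift is 1.0 kcal/mol, two times the difference's 0.4 kcal/mol or more; the 0.8 kcal/mol reflects how the differences scatter, not how accurate either level is. In this pair the difference is the same to the tenth at both settings, within the rule's 0.8 kcal/mol; the ranking is the same both times: the fluoro member lies lower at B3LYP-D3(BJ)/def2-SVP and at B3LYP-D3(BJ)/def2-TZVP.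

How often such an estimate holds was counted on some computed cases of the class; for further cases it may hold less often.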